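`CC(C)[C:5]#[N+:4][O-:6].C/[CH:2]=[CH:9]/C=O>>CC(C)[C:5]1=[N:4][O:6][C@@H:2](C)[C@@H:9]1C=O`

`CC(C)[C:5]#[N+:4][O-:6].C/[CH:2]=[CH:9]/Br>>CC(C)[C:5]1=[N:4][O:6][C@@H:2](C)[C@@H:9]1Br`

Read from left to right, both reactions drawn here are of one class: each is a 1,3-dipolar cycloaddition of a nitrile oxide to an alkene.

A single group separates the two drawings: the formyl member has a formyl group on C9, and the bromo member has a bromine atom there. That group stands directly on a reacting atom, C9, which gains a bond in the reaction. All else is common to the two members. The nitrile oxide has an isopropyl group on C5, a triple bond from C5 to N4 and a single bond from N4 to O6, with the positive charge on N4 and the negative charge on O6. The alkene partner has a double bond between C2 and C9, a methyl group on C2, and the varied group on C9. Two bonds form, C5-C9 and O6-C2. C9-C2 drops to a single bond, C5-N4 becomes a double bond, and the formal charges on N4 and O6 disappear. No bond breaks as drawn. Each product is a five-membered ring of C5, N4, O6, C2 and C9. The isopropyl group stays on C5 and the methyl group on C2. C9, now bonded to both C5 and C2, holds the formyl group in the formyl member's product and the bromine atom in the bromo member's product.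

The zero of both barriers is the separated molecules; which barrier is the lower is said only for gaps over 1.0 kcal/mol; the geometries come from the gas phase for both media; the kind of energy and the level stay the same throughout: electronic energy, at B3LYP-D3(BJ)/def2-SVP.

In the gas phase the barrier is 4.6 kcal/mol for the formyl member and 8.7 kcal/mol for the bromo member; between the two lies a gap of 4.1 kcal/mol, the formyl member being the lower.

The formyl member comes to a barrier of 6.3 kcal/mol in a conductor-like polarizable continuum model of toluene, the bromo member to one of 9.8 kcal/mol, a gap of 3.5 kcal/mol with the formyl member as the lower.

Between the gas phase and the conductor-like model of toluene the two barriers move by +1.7 kcal/mol (the formyl member) and +1.1 kcal/mol (the bromo member); the gap between the two, counted as the bromo member's barrier less the formyl member's, changes from +4.1 kcal/mol to +3.5 kcal/mol, by 0.6 kcal/mol.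

With 781 pairs of 884 reactions of this class counted, the median size of a barrier's move is 0.9 kcal/mol, that of a gap's move 0.2 kcal/mol; 0.4 kcal/mol or less holds for eight of ten gaps; where the gap is called in the gas phase, in 445 pairs, the order holds in the conductor-like model of toluene in 420, turns in none and is too close to call in 25; this pair is among those counted.

As for a further pair of this class, the gap in the conductor-like model of toluene is usually found within 0.4 kcal/mol of the gap in the gas phase; a barrier by itself moves by 0.9 kcal/mol in the median, at least twice as far as a gap (0.2 kcal/mol); these numbers leave aside how near the continuum model comes to the truth.

For this pair the gap's move is 0.6 kcal/mol: beyond the 0.4 kcal/mol of eight in ten; the order of the two holds, with the formyl member the lower in the gas phase as in the conductor-like model of toluene.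

How often such an estimate holds was counted on some computed cases of the class; for further cases it may hold less often.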